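`[CH2:5]=[S+:9][O-:3].FC(F)(F)[C:8]#[CH:6]>>FC(F)(F)[C:8]1=[CH:6][O:3][S:9][CH2:5]1`

`[CH2:5]=[S+:9][O-:3].FC(F)(F)c1ccc([C:8]#[CH:6])cc1>>FC(F)(F)c1ccc([C:8]2=[CH:6][O:3][S:9][CH2:5]2)cc1`

One class holds both reactions shown: taken from left to right as drawn, either one is a 1,3-dipolar cycloaddition of a sulfine (a thiocarbonyl oxide) to an alkyne.

The single change between the two structures is the group on C8: a trifluoromethyl group in the trifluoromethyl member, a 4-(trifluoromethyl)phenyl group in the 4-(trifluoromethyl)phenyl member. Two molecules stand on the left-hand side of each reaction. One is the same sulfine in both members: its methylene carbon C5 is doubly bonded to S9, which bears a positive formal charge, and S9 is singly bonded to O3, which bears a negative formal charge. The other is a terminal alkyne, with C8 triply bonded to C6 and a hydrogen on C6. One uncharged molecule stands on the right-hand side, a five-membered ring that runs from C8 through C6, O3, S9 and C5 back to C8. The right-hand side has two bonds that the left-hand side lacks: C5-C8 and O3-C6 form. C5-S9 drops to a single bond, C8-C6 drops to a double bond, and the formal charges on S9 and O3 are gone. On both sides of both reactions the changed group stands directly on C8, an atom whose bonds change. In the 4-(trifluoromethyl)phenyl member, a benzene ring is joined to C8 through one ring carbon, and its trifluoromethyl group stands on the opposite ring carbon, further off from C8.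

At neither level is a structure relaxed again: reactants and products stand as optimised at B3LYP-D3(BJ)/def2-SVP; what is compared throughout is the electronic reaction energy in the gas phase; lower means more negative or less positive, and a lower member is named only where the two differ by more than 1.0 kcal/mol; right-hand side less left-hand side, taken between the separate, relaxed molecules of the two sides: that is either member's reaction energy. At B3LYP/def2-SVP, -68.6 kcal/mol is computed as the reaction energy of the trifluoromethyl member, -59.7 kcal/mol as that of the 4-(trifluoromethyl)phenyl member; the trifluoromethyl member's reaction energy is the lower of the two, by 8.9 kcal/mol. The reaction energies at B3LYP-D3(BJ)/def2-SVP are -73.8 kcal/mol (the trifluoromethyl member) and -65.9 kcal/mol (the 4-(trifluoromethyl)phenyl member); the two differ by 7.9 kcal/mol, with the trifluoromethyl member the lower. On paper, the 4-(trifluoromethyl)phenyl member's reaction forwards and the trifluoromethyl member's backwards add up to an exchange, whose energy is the 4-(trifluoromethyl)phenyl member's reaction energy less the trifluoromethyl member's. The step from B3LYP/def2-SVP to B3LYP-D3(BJ)/def2-SVP changes the reaction energy of the trifluoromethyl member by -5.2 kcal/mol and that of the 4-(trifluoromethyl)phenyl member by -6.2 kcal/mol; the difference between the two changes by 1.0 kcal/mol, from +8.9 kcal/mol to +7.9 kcal/mol. For this class the count runs over 566 pairs, which draw on 461 reactions: one reaction energy shifts by 8.4 kcal/mol and a pair's difference by 0.7 kcal/mol (median sizes); in eight pairs out of ten the difference changes by 1.3 kcal/mol at most; a lower member can be named at B3LYP/def2-SVP in 429 pairs: at B3LYP-D3(BJ)/def2-SVP the same member is lower in 390, the other in 1, and the call is too close in 38; this pair is part of that count. Given a further pair from this class, the difference at B3LYP-D3(BJ)/def2-SVP can be put equal to the one at B3LYP/def2-SVP, a rule that is off by 1.3 kcal/mol or less eight times out of ten; in 390 of the 429 ranked pairs the lower member stays the same; one reaction energy alone shifts by 8.4 kcal/mol in the median, at least double the 0.7 kcal/mol of a difference; what is measured is the change of level, not the error of either level. Held against that rule, this pair's difference changes by 1.0 kcal/mol, within the rule's 1.3 kcal/mol; at B3LYP/def2-SVP as at B3LYP-D3(BJ)/def2-SVP, the lower reaction energy belongs to the trifluoromethyl member.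

How often such an estimate holds was counted on some computed cases of the class; for further cases it may hold less often.

The def2-SVP basis is too small for the bonds of oxidised sulfur. The reaction energies are better taken from ωB97M-V/def2-TZVP, which on the same geometries gives -60.1 kcal/mol for the trifluoromethyl member and -51.8 kcal/mol for the 4-(trifluoromethyl)phenyl member.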